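`C[C@H:4]1[CH:8]=[C:6](C=O)[CH2:5][C:2]1=[O:1]>>C/[CH:4]=[CH:8]/[C:6](C=O)=[CH2:5].[C-:2]#[O+:1]`

`COC(=O)C[C:6]1=[CH:8][C@@H:4](C)[C:2](=[O:1])[CH2:5]1>>COC(=O)C[C:6](/[CH:8]=[CH:4]/C)=[CH2:5].[C-:2]#[O+:1]`

As drawn, from left to right, either reaction is a cheletropic loss of carbon monoxide from a cyclic ketone to a diene.

The formyl member and the (methoxycarbonyl)methyl member start from the same five-membered carbon ring, a cyclopentenone. Its ketone carbon C2 carries O1 and is bonded to C4 and C5. C4 bears a methyl group and a hydrogen and is a stereocentre; C5 is a methylene carbon; C8 and C6 close the ring between them through its carbon-carbon double bond. In each reaction C4-C2 and C5-C2 break, and no new bond forms between atoms that were apart. C2 departs with O1, and C2-O1 rises to a triple bond. In the remaining chain C4-C8 rises to a double bond, C6-C5 rises to a double bond, and C8-C6 drops to a single bond. The one group that is changed stands on C6: a formyl group in the formyl member, a (methoxycarbonyl)methyl group in the (methoxycarbonyl)methyl member, the latter joined to C6 through its methylene carbon and ending in a methyl ester. C6 neither gains nor loses a bond, and it lies next to C5, one of the two carbons that lose their bond to C2. The products are carbon monoxide and an open-chain diene, with a methylene end at C5, the methyl group on C4 and the changed group on C6.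

Which barrier is the lower is said only for gaps over 1.0 kcal/mol; a barrier means, for both members, the height above the reactant at its lowest located minimum; both levels are asked on one set of geometries, optimised at B3LYP-D3(BJ)/def2-SVP; every barrier below is an electronic energy in the gas phase. The barriers at B3LYP/def2-SVP are 49.8 kcal/mol for the formyl member and 53.4 kcal/mol for the (methoxycarbonyl)methyl member, a gap of 3.6 kcal/mol with the formyl member as the lower. At B3LYP-D3(BJ)/def2-SVP the calculation gives 49.6 kcal/mol for the formyl member and 51.0 kcal/mol for the (methoxycarbonyl)methyl member; the gap is 1.4 kcal/mol, and the lower barrier is the formyl member's. Between B3LYP/def2-SVP and B3LYP-D3(BJ)/def2-SVP the two barriers move by -0.2 kcal/mol (the formyl member) and -2.4 kcal/mol (the (methoxycarbonyl)methyl member); the (methoxycarbonyl)methyl member's barrier less the formyl member's makes a gap of +3.6 kcal/mol before the change and of +1.4 kcal/mol after, a move of 2.2 kcal/mol. Taking the counted pairs of the class together, 320 pairs of 264 reactions, a gap moves by 0.3 kcal/mol in the median where a barrier moves by 1.0 kcal/mol (sizes alone), and by 0.6 kcal/mol or less in eight pairs of ten; 129 of the pairs have a gap that is called at B3LYP/def2-SVP: at B3LYP-D3(BJ)/def2-SVP the order is kept in 110 of these, turned round in none and too close to call in 19; the count holds this pair too. When a further pair of the class is taken up, what the gap is at B3LYP/def2-SVP serves as the estimate at B3LYP-D3(BJ)/def2-SVP, and 0.6 kcal/mol is what eight of ten keep within; a single barrier is another matter: its median move, 1.0 kcal/mol, is at least twice the gap's, 0.3 kcal/mol; none of these numbers says how accurate either level is. For this pair the gap's move is 2.2 kcal/mol: beyond the 0.6 kcal/mol of eight in ten; the order of the two holds, with the formyl member the lower at B3LYP/def2-SVP as at B3LYP-D3(BJ)/def2-SVP.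

How often such an estimate holds was counted on some computed cases of the class; for further cases it may hold less often.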